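`CN(C)C(=O)[C@H:8]1[CH2:7][C:1](=O)[CH2:9]1`

Two ring bonds have to go: C7-C8 breaks and C9-C1 breaks. The drawn structures show what remains. C7-C1 rises to a double bond, and C8-C9 rises to a double bond. The reactant `CN(C)C(=O)[C@H:8]1[CH2:7][C:1](=O)[CH2:9]1` is a four-membered ring of C1, C7, C8 and C9. C1 is the ketone carbon, C7 and C9 are the methylene groups on either side of it, and C8 bears the dimethylamide group. Cutting the ring at the two named bonds leaves C1 and C7 in one fragment and C8 and C9 in the other. The fragments are the ketene `O=[C:1]=[CH2:7]` and the acrylamide `CN(C)C(=O)[CH:8]=[CH2:9]`. The whole step reads `CN(C)C(=O)[C@H:8]1[CH2:7][C:1](=O)[CH2:9]1>>CN(C)C(=O)[CH:8]=[CH2:9].O=[C:1]=[CH2:7]`. In the calculated transition state, the amide carbonyl group is s-cis to the forming C8-C9 double bond.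

The saddle point and the minima on both sides were optimised at B3LYP-D3(BJ)/def2-SVP, and every other level named below is a single point on those structures. How high is the barrier of this cleavage at the geometry's own level? What do the other levels give for the same saddle point? By how much does each of them differ from the geometry's own level? One convention is needed for the energies: what follows is electronic energy at B3LYP-D3(BJ)/def2-SVP in the gas phase wherever nothing else is named, with each barrier counted from the reactant at its lowest located minimum.

For the cleavage of the ring, keeping the structures of the saddle point and of the minima on both sides as B3LYP-D3(BJ)/def2-SVP gave them, the barrier in electronic energy above the reactant at its lowest located minimum in the gas phase is 48.9 kcal/mol at B3LYP-D3(BJ)/def2-SVP, 48.4 kcal/mol at B3LYP-D3(BJ)/6-31G(d), 54.3 kcal/mol at M06-2X/6-311+G(d,p), 56.9 kcal/mol at M06-2X/6-31G(d), 59.4 kcal/mol at ωB97X-D/def2-SVP and 56.0 kcal/mol at ωB97X-D/def2-TZVP.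

The reaction energy is a separate matter. At the geometry's own level the two products lie at a 28.1 kcal/mol reaction energy in electronic energy between the separate, relaxed molecules of the two sides at B3LYP-D3(BJ)/def2-SVP in the gas phase.

Next come the shifts, level by level in the order of the barriers. With the basis set alone exchanged, going from B3LYP-D3(BJ)/def2-SVP to B3LYP-D3(BJ)/6-31G(d)//B3LYP-D3(BJ)/def2-SVP, in electronic energy in the gas phase, moves the barrier, counted from the reactant at its lowest located minimum, by 0.5 kcal/mol, which counts as about the same. For the next pair of levels, going from B3LYP-D3(BJ)/def2-SVP to M06-2X/6-311+G(d,p)//B3LYP-D3(BJ)/def2-SVP, in electronic energy in the gas phase, raises the barrier, counted from the reactant at its lowest located minimum, by 5.3 kcal/mol. Likewise, going from B3LYP-D3(BJ)/def2-SVP to M06-2X/6-31G(d)//B3LYP-D3(BJ)/def2-SVP, in electronic energy in the gas phase, raises the barrier, counted from the reactant at its lowest located minimum, by 8.0 kcal/mol. In the last pair of levels, going from B3LYP-D3(BJ)/def2-SVP to ωB97X-D/def2-SVP//B3LYP-D3(BJ)/def2-SVP, in electronic energy in the gas phase, raises the barrier, counted from the reactant at its lowest located minimum, by 10.5 kcal/mol. Finally, going from B3LYP-D3(BJ)/def2-SVP to ωB97X-D/def2-TZVP//B3LYP-D3(BJ)/def2-SVP, in electronic energy in the gas phase, raises the barrier, counted from the reactant at its lowest located minimum, by 7.1 kcal/mol.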